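`C/[CH:1]=[CH:8]\N.[H]/N=[C:5](\C)[OH:9]`

Student: How far does the barrier of this step differ from one level of theory to another?

Begin with the bonds themselves. C5-C8 forms and O9-C1 forms, while C5-O9 breaks. The two reactants are `C/[CH:1]=[CH:8]\N` and `[H]/N=[C:5](\C)[OH:9]`, and the product is `[H]/N=[C:5](\C)[C@@H:8](N)[C@@H:1](C)[OH:9]`. In the drawn reactants C5 carries the hydroxyl oxygen O9, and C1 and C8 are the two carbons of the double bond, with the amino group on C8. In the product the hydroxyl group stands on C1, and C5 is bonded to C8. The bond C8-C1 drops to a single bond. At the saddle point the reacting atoms C5, C8, C1 and O9 form a ring of four atoms.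

The saddle point and the minima on both sides of it were optimised at B3LYP-D3(BJ)/def2-SVP in the gas phase. The other levels are single points on those same geometries. That leaves two things open. What does going to each of the other levels do to the barrier? And how high is the barrier at each of them?

Before any energy, the convention: unless something else is named, an energy here is an electronic energy at B3LYP-D3(BJ)/def2-SVP in the gas phase, and a barrier is counted from the separated molecules.

Take the shifts one level at a time. For one of the single-point levels the calculation finds that, in electronic energy in the gas phase, the change from B3LYP-D3(BJ)/def2-SVP to M06-2X/def2-TZVP//B3LYP-D3(BJ)/def2-SVP raises the barrier, counted from the separated molecules, by 6.4 kcal/mol. For the other, in electronic energy in the gas phase, the change from B3LYP-D3(BJ)/def2-SVP to ωB97M-V/def2-TZVP//B3LYP-D3(BJ)/def2-SVP raises the barrier, counted from the separated molecules, by 3.3 kcal/mol.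

Now the barriers themselves, in the same order of levels: on the geometries optimised at B3LYP-D3(BJ)/def2-SVP, the saddle point's and those of the minima on both sides, the barrier in electronic energy above the separated molecules in the gas phase comes to 59.5 kcal/mol at B3LYP-D3(BJ)/def2-SVP, 65.9 kcal/mol at M06-2X/def2-TZVP and 62.8 kcal/mol at ωB97M-V/def2-TZVP.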